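We begin with what the forecaster had in front of it: the structures and the bonds that change, and no number from the calculation. Here they are on the board: `n1(Cc2ccccc2)c2/c([n:5]cn(C)c2nc1)=N/[H].C[CH2:9][Br:8]>>[H]/N=c1\[n+:5](cn(C)c2ncn(c12)Cc1ccccc1)[CH2:9]C.[Br-:8]`. As drawn, the step is a displacement of halide from an alkyl halide by the ring nitrogen of a pyridine-type heteroarene. Let us read the drawing together. The substrate has a six-membered ring fused to a five-membered ring, with a benzyl group on a nitrogen of the five-membered ring and a methyl group on a nitrogen of the six-membered ring. N5 bears no group on the left and the ethyl group on the right. C9 is the methylene carbon of the bromoethane. N5-C9 forms and C9-Br8 breaks. Two neutral molecules stand on the left, and a cation and bromide stand on the right.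

The forecaster reasoned that only the attraction within the developing ion pair would stabilise the growing charge separation. The forecaster concluded that this would push the barrier up and place the transition state late. The forecaster argued that the exocyclic imine and the two alkylated ring nitrogens would push electron density towards N5, but this was partly mistaken: the imine is an acceptor, and only the methylated nitrogen donates to N5 by resonance. The forecaster thought the resulting cation would be strongly delocalised, and it reasoned that this would lower the barrier relative to a simple pyridine. The methyl group on C9 should add a small cost. Bringing two molecules together should cost free energy on top of the electronic barrier. The forecaster expected C9-Br8 to be stretched well beyond its normal length, because bromide would have to be substantially formed. It expected N5-C9 to be clearly longer than its final length.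

Now we turn to the calculation. A neural network potential named OrbMol v2 provided the energies and geometries. For what comes next, gas-phase free energy (298 K and 1 atm, Grimme's treatment of low modes) is meant, measured from the separated molecules, if nothing else is said.

How high is the climb? The calculation arrives at a barrier of 42.7 kcal/mol. The blind forecast of 31.0 kcal/mol for the barrier ended up 11.7 kcal/mol too low. The barrier is that of one starting conformer.

We turn to the two bonds, where GFN2-xTB supplied charges and Wiberg bond orders. Which way does charge move between the partners? The substrate has given up charge at the saddle point, and the bromoethane has taken up charge at the saddle point. For the bonds themselves, the saddle point carries a bond order of 0.51 for C9-Br8 in the transition structure and a bond order of 0.37 for N5-C9.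

Now the lengths. Take the carbon-bromine bond: the calculation returns a C9-Br8 distance of 1.95 Å at the start of the path, against C9-Br8 at 2.54 Å at the transition state. The guess of 2.45 Å for C9-Br8 was 0.09 Å too short. For the nitrogen-carbon bond we read N5-C9 at 1.48 Å at the end of the path, against N5-C9 at 1.94 Å at the saddle. The guess of 2.02 Å for N5-C9 turned out 0.08 Å too long. The potential imitates ωB97M-V/def2-TZVPD.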